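As drawn, `C/[N:4]=[N+:6](\C)[N-:2]C(C)=O` is a chain of three nitrogens. The end atom N2 carries the acetyl group and a formal negative charge, the middle atom N6 carries a methyl group and a formal positive charge, and N4 at the other end carries a methyl group and is joined to N6 by a double bond. Acetylene, `[CH:7]#[CH:3]`, has hydrogen alone on C7 and C3. Two bonds form in this step, N4-C7 and N2-C3, while N4-N6 drops to a single bond and C3-C7 drops to a double bond. The product `CC(=O)[N:2]1[CH:3]=[CH:7][N:4](C)[N:6]1C` is a five-membered ring of three nitrogens and two carbons, with the acetyl group on N2 and methyl groups on N6 and N4.

The saddle point and the minima on both sides were optimised at B3LYP-D3(BJ)/def2-SVP, and every other level here is a single point on those geometries. How high is the barrier at the level of the geometries, and how far does that number differ at the other levels? Energies are given in electronic energy at B3LYP-D3(BJ)/def2-SVP in the gas phase, unless something else is named, and a barrier is counted from the separated molecules. The calculation gives the saddle point an 8.0 kcal/mol barrier in electronic energy above the separated molecules at B3LYP-D3(BJ)/def2-SVP in the gas phase. For the step as a whole there is a -65.1 kcal/mol reaction energy in electronic energy between the separate, relaxed molecules of the two sides at B3LYP-D3(BJ)/def2-SVP in the gas phase.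

The next single point keeps the basis set and swaps the functional, and it yields a 6.7 kcal/mol barrier in electronic energy above the separated molecules at PBE0-D3(BJ)/def2-SVP//B3LYP-D3(BJ)/def2-SVP in the gas phase. The step as a whole comes with a -73.7 kcal/mol reaction energy in electronic energy between the separate, relaxed molecules of the two sides at PBE0-D3(BJ)/def2-SVP//B3LYP-D3(BJ)/def2-SVP in the gas phase. Going from B3LYP-D3(BJ)/def2-SVP to PBE0-D3(BJ)/def2-SVP//B3LYP-D3(BJ)/def2-SVP, in electronic energy in the gas phase, lowers the barrier, counted from the separated molecules, by 1.3 kcal/mol.

The next two levels share one basis set and differ in functional. The saddle point of the step now has a 13.0 kcal/mol barrier in electronic energy above the separated molecules at M06-2X/6-311+G(d,p)//B3LYP-D3(BJ)/def2-SVP in the gas phase. Beside it stands a -62.5 kcal/mol reaction energy in electronic energy between the separate, relaxed molecules of the two sides at M06-2X/6-311+G(d,p)//B3LYP-D3(BJ)/def2-SVP in the gas phase. Going from B3LYP-D3(BJ)/def2-SVP to M06-2X/6-311+G(d,p)//B3LYP-D3(BJ)/def2-SVP, in electronic energy in the gas phase, raises the barrier, counted from the separated molecules, by 5.0 kcal/mol.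

With the other functional of this pair, the same structures give a 14.0 kcal/mol barrier in electronic energy above the separated molecules at ωB97X-D/6-311+G(d,p)//B3LYP-D3(BJ)/def2-SVP in the gas phase. For the whole step the result is a -63.3 kcal/mol reaction energy in electronic energy between the separate, relaxed molecules of the two sides at ωB97X-D/6-311+G(d,p)//B3LYP-D3(BJ)/def2-SVP in the gas phase. Going from B3LYP-D3(BJ)/def2-SVP to ωB97X-D/6-311+G(d,p)//B3LYP-D3(BJ)/def2-SVP, in electronic energy in the gas phase, raises the barrier, counted from the separated molecules, by 6.0 kcal/mol.

The last single point keeps that functional and takes another basis set. Here the saddle point has a 15.4 kcal/mol barrier in electronic energy above the separated molecules at ωB97X-D/def2-TZVP//B3LYP-D3(BJ)/def2-SVP in the gas phase. The step as a whole comes out with a -62.6 kcal/mol reaction energy in electronic energy between the separate, relaxed molecules of the two sides at ωB97X-D/def2-TZVP//B3LYP-D3(BJ)/def2-SVP in the gas phase. Going from B3LYP-D3(BJ)/def2-SVP to ωB97X-D/def2-TZVP//B3LYP-D3(BJ)/def2-SVP, in electronic energy in the gas phase, raises the barrier, counted from the separated molecules, by 7.4 kcal/mol.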